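`C[S@@:8](=[O:7])[C:1]1(c2ccco2)CCC[CH2:6]1`

Question: how high is the barrier of the step below, and on which kind of energy and which starting point does that figure rest?

C1 sits in a saturated carbocycle and carries the sulfinyl sulfur S8 and a furan ring. C6 is the ring neighbour of C1 and bears H6. S8 also bears O7 and a methyl group. The saturated ring counts five carbons.

The reaction as drawn is `C[S@@:8](=[O:7])[C:1]1(c2ccco2)CCC[CH2:6]1>>C[S:8][OH:7].c1coc([C:1]2=[CH:6]CCC2)c1`.

As drawn, from left to right, this step is a sulfoxide syn elimination.

From left to right, H6-O7 forms, H6-C6 breaks and C1-S8 breaks, while S8-O7 drops to a single bond and C6-C1 rises to a double bond. In the alkene product the furan ring stands on C1, at one end of that double bond.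

The forecaster reasoned that the furan ring on C1 would stabilise the growing double-bond character at the saddle point. It expected the barrier to come out lower for that reason than for a plain dialkyl sulfoxide. It thought the tertiary carbon C1 would push the barrier the same way. The forecaster judged the bonds lost and gained to be close to balanced in electronic energy. It expected the step to be uphill on that count. It expected conjugation with the furan and the more substituted double bond to offset part of that cost.

For the numbers themselves, what follows is electronic energy at ωB97M-V/def2-TZVP on geometries from B3LYP-D3(BJ)/def2-SVP in the gas phase, with each barrier counted from the reactant at its lowest located minimum, wherever nothing else is named. The calculation gives a 30.4 kcal/mol barrier in electronic energy above the reactant at its lowest located minimum at ωB97M-V/def2-TZVP//B3LYP-D3(BJ)/def2-SVP in the gas phase. For the height of this climb, the blind forecast of 26.0 kcal/mol for the barrier in electronic energy above the reactant at its lowest located minimum at ωB97M-V/def2-TZVP//B3LYP-D3(BJ)/def2-SVP in the gas phase turned out 4.4 kcal/mol too low.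

Zero-point energy is the energy of vibration that a molecule keeps even in its lowest vibrational state. With that term included, the step has a 26.5 kcal/mol barrier in electronic energy with zero-point energy above the reactant at its lowest located minimum at ωB97M-V/def2-TZVP//B3LYP-D3(BJ)/def2-SVP in the gas phase. Enthalpy brings a 26.4 kcal/mol barrier in enthalpy above the reactant at its lowest located minimum at ωB97M-V/def2-TZVP//B3LYP-D3(BJ)/def2-SVP in the gas phase. The harmonic free energy shows a 26.5 kcal/mol barrier in free energy (harmonic, 1 atm) above the reactant at its lowest located minimum at ωB97M-V/def2-TZVP//B3LYP-D3(BJ)/def2-SVP in the gas phase. With the low modes treated after Grimme, the step has a 26.3 kcal/mol barrier in free energy (low modes after Grimme, 1 atm) above the reactant at its lowest located minimum at ωB97M-V/def2-TZVP//B3LYP-D3(BJ)/def2-SVP in the gas phase. Switching the standard state, the harmonic treatment shows a 26.5 kcal/mol barrier in free energy (harmonic, 1 M) above the reactant at its lowest located minimum at ωB97M-V/def2-TZVP//B3LYP-D3(BJ)/def2-SVP in the gas phase. The Grimme treatment at that standard state shows a 26.3 kcal/mol barrier in free energy (low modes after Grimme, 1 M) above the reactant at its lowest located minimum at ωB97M-V/def2-TZVP//B3LYP-D3(BJ)/def2-SVP in the gas phase.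

The path also has a starting point of its own, and from it the calculation reports a 29.6 kcal/mol barrier in electronic energy above the minimum at the reactant end of the path at ωB97M-V/def2-TZVP//B3LYP-D3(BJ)/def2-SVP in the gas phase.

The step ends with a 6.9 kcal/mol reaction energy in electronic energy between the minima at the two ends of the path at ωB97M-V/def2-TZVP//B3LYP-D3(BJ)/def2-SVP in the gas phase. The same path shows a -3.0 kcal/mol reaction energy in electronic energy between the minima at the two ends of the path at B3LYP-D3(BJ)/def2-SVP in the gas phase. The separate molecules show a 14.9 kcal/mol reaction energy in electronic energy between the separate, relaxed molecules of the two sides at ωB97M-V/def2-TZVP//B3LYP-D3(BJ)/def2-SVP in the gas phase. The blind forecast of 4.0 kcal/mol for the reaction energy in electronic energy between the separate, relaxed molecules of the two sides at ωB97M-V/def2-TZVP//B3LYP-D3(BJ)/def2-SVP in the gas phase turned out 10.9 kcal/mol too low.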